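Here is the step, `C[SiH:4](C)[CH2:9][C:1](c1ccc([N+](=O)[O-])cc1)=[O:8]>>C[SiH:4](C)[O:8][C:1](c1ccc([N+](=O)[O-])cc1)=[CH2:9]`, and you begin with its bonds: Si4-O8 forms and Si4-C9 breaks.

The step drawn here, read from left to right, is a 1,3-shift of a silyl group from carbon to oxygen.

What sits around these atoms? Si4 carries two methyl groups and a hydrogen, and in the reactant its remaining bond goes to C9. C9 is a methylene carbon joined to C1. C1 is a carbonyl carbon, double-bonded to O8, and it also bears a benzene ring with a nitro group opposite the point of attachment. Now look at the right-hand side. Silicon is bonded to O8 there, and C1 is double-bonded to C9, so C9-C1 rises to a double bond and C1-O8 drops to a single bond. Silicon therefore travels between the two ends of a chain of three atoms.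

That leaves you with some open questions. How long are the two bonds at the saddle point? Which of them has come further? Which atoms take up charge on the way? How high is the climb, and where does the step end?

Go to the saddle point, a structure with a single imaginary frequency of 427i cm-1. The optimised geometry has lengths of 1.98 Å for Si4-O8 and 2.29 Å for Si4-C9 at the transition state. For comparison, the path starts from Si4-C9 measuring 1.92 Å at the reactant end of the path and finishes with Si4-O8 measuring 1.70 Å at the product end of the path.

To say how far each bond has come, you need a scale. By bond order is meant the Wiberg bond order in the IAO basis, by charge the IAO charge, at B3LYP-D3(BJ)/def2-SVP. On that scale the saddle point has Si4-O8 with a bond order of 0.41 at the transition state, beside Si4-C9 with a bond order of 0.37. What about the chain that carries the silicon? There you find C9-C1 with a bond order of 1.36 and C1-O8 with a bond order of 1.35.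

So how far along is each bond that forms or breaks? Si4-O8 has made 53% of its change in bond order, and Si4-C9 has made 55% of its change in bond order. Which one has come further, then? At the transition state, Si4-C9 and Si4-O8 are about equally far along. And where does that place the saddle point between the two ends? The transition state is central, and the path has a single stage.

What about the charges? The silicon atom has 0.97 e on Si4 at the reactant end of the path and 1.06 e on Si4 at the transition state. Its new partner has -0.42 e on O8 at the reactant end of the path and -0.51 e on O8 at the transition state.

Only now do you turn to the energies. The level is PBE0-D3(BJ)/def2-SVP//B3LYP-D3(BJ)/def2-SVP in the gas phase and the energies are given in electronic energy, unless something else is named; a barrier is counted from the minimum at the reactant end of the path. How high is the climb? The calculation gives a barrier of 32.8 kcal/mol in electronic energy above the minimum at the reactant end of the path at PBE0-D3(BJ)/def2-SVP//B3LYP-D3(BJ)/def2-SVP in the gas phase. And where does the step end? It closes with a reaction energy in electronic energy between the minima at the two ends of the path at PBE0-D3(BJ)/def2-SVP//B3LYP-D3(BJ)/def2-SVP in the gas phase that comes to -4.6 kcal/mol.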